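The reacting atoms of `COC(=O)C[N+:5](=[CH2:7])[O-:6].N#CC[N:2]=[CH2:3]>>COC(=O)C[N:5]1[CH2:7][CH2:3][N:2](CC#N)[O:6]1` form a ring of five atoms at the transition state. C7, N5 and O6 belong to the nitrone `[CH2:7]=[N+:5]([O-:6])CC(=O)OC`, whose N5 carries the side chain with the ester group; C3 and N2 belong to the imine `[CH2:3]=[N:2]CC#N`, whose N2 carries the cyanomethyl group. Two bonds form, C7-C3 and O6-N2, and the product `COC(=O)C[N:5]1[CH2:7][CH2:3][N:2](CC#N)[O:6]1` holds them in a ring of five atoms. C7-N5 drops to a single bond, and C3-N2 drops to a single bond.

The step drawn here, read from left to right, is a 1,3-dipolar cycloaddition of a nitrone to an imine. This way round is one of two ways in which these two partners could add; calculation alone does not settle which way such partners take in an experiment.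

How high is the barrier of this step, in which kind of energy, and counted from which starting point? One saddle point carries several numbers, each correct on its own terms. For all that comes next, unless the sentence names something else, read every energy as electronic energy at ωB97M-V/def2-TZVP on geometries from B3LYP-D3(BJ)/def2-SVP in the gas phase and every barrier as measured from the separated molecules. This step's numbers are for its endo transition state.

The calculation gives the step an 18.9 kcal/mol barrier in electronic energy above the separated molecules at ωB97M-V/def2-TZVP//B3LYP-D3(BJ)/def2-SVP in the gas phase. The vibrations enter next, through their zero point, and the saddle point then stands at a 20.8 kcal/mol barrier in electronic energy with zero-point energy above the separated molecules at ωB97M-V/def2-TZVP//B3LYP-D3(BJ)/def2-SVP in the gas phase. The thermal terms lead on to a 19.9 kcal/mol barrier in enthalpy above the separated molecules at ωB97M-V/def2-TZVP//B3LYP-D3(BJ)/def2-SVP in the gas phase. Beside it stands a comparison at the geometry level: the barrier, counted from the separated molecules, moves by 1.0 kcal/mol when enthalpy takes the place of electronic energy at B3LYP-D3(BJ)/def2-SVP in the gas phase: the two values count as about the same.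

The next quantity is the one that enters the rate constant of transition state theory, the work needed to carry the starting point to the transition state at fixed temperature and pressure. For this quantity the calculation finds a 34.8 kcal/mol barrier in free energy (harmonic, 1 atm) above the separated molecules at ωB97M-V/def2-TZVP//B3LYP-D3(BJ)/def2-SVP in the gas phase. A separate treatment of the low modes leads to a 35.0 kcal/mol barrier in free energy (low modes after Grimme, 1 atm) above the separated molecules at ωB97M-V/def2-TZVP//B3LYP-D3(BJ)/def2-SVP in the gas phase. A change of standard state brings a 32.9 kcal/mol barrier in free energy (harmonic, 1 M) above the separated molecules at ωB97M-V/def2-TZVP//B3LYP-D3(BJ)/def2-SVP in the gas phase and a 33.1 kcal/mol barrier in free energy (low modes after Grimme, 1 M) above the separated molecules at ωB97M-V/def2-TZVP//B3LYP-D3(BJ)/def2-SVP in the gas phase.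

From where is the barrier counted? The two partners also form a complex, and this minimum at the reactant end of the path serves as a second zero. On this count the step has a 28.4 kcal/mol barrier in electronic energy above the complex of the two partners at ωB97M-V/def2-TZVP//B3LYP-D3(BJ)/def2-SVP in the gas phase. The free-energy values on this count are a 32.0 kcal/mol barrier in free energy (harmonic, 1 atm) above the complex of the two partners at ωB97M-V/def2-TZVP//B3LYP-D3(BJ)/def2-SVP in the gas phase and a 30.7 kcal/mol barrier in free energy (low modes after Grimme, 1 atm) above the complex of the two partners at ωB97M-V/def2-TZVP//B3LYP-D3(BJ)/def2-SVP in the gas phase. Counted from the complex of the two partners the barrier in electronic energy at B3LYP-D3(BJ)/def2-SVP in the gas phase is 12.8 kcal/mol higher than counted from the separated molecules. The depth of the complex is no sharp number here: in a double-zeta basis close partners borrow each other's basis functions, and that lowers both the complex and the transition state by a few kcal/mol against the separated molecules.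

Where does the step lead? The step has a reaction energy of 7.2 kcal/mol in electronic energy between the minima at the two ends of the path at ωB97M-V/def2-TZVP//B3LYP-D3(BJ)/def2-SVP in the gas phase. The path shows a reaction energy of 10.6 kcal/mol in electronic energy between the minima at the two ends of the path at B3LYP-D3(BJ)/def2-SVP in the gas phase.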